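The ring to keep in view: at the saddle point of `CC(C)O/[CH:4]=[CH:2]\[CH2:7][O:3][C:1](C(F)(F)F)=[NH:6]>>CC(C)O[C@@H:4]([CH:2]=[CH2:7])[NH:6][C:1](C(F)(F)F)=[O:3]`, the reacting atoms C4, C2, C7, O3, C1 and N6 form a ring of six, in a chair. The step drawn here, read from left to right, is a [3,3]-sigmatropic rearrangement of an allylic imidate to an amide (the Overman type). Reading the drawing, N6-C4 forms and O3-C7 breaks, while C1-O3 rises to a double bond, N6-C1 drops to a single bond, C7-C2 rises to a double bond and C2-C4 drops to a single bond. C1 keeps the trifluoromethyl group and C4 keeps the isopropoxy group.

The saddle point and the minima on both sides were optimised at B3LYP-D3(BJ)/def2-SVP, and every other level in these notes is a single point on those geometries. What does going to another level do to this barrier? Which way does each shift go, and by how much? What becomes of the reaction energy between the same minima?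

For these notes, unless something else is named, barriers are counted from the reactant at its lowest located minimum and given in electronic energy, in the gas phase, at B3LYP-D3(BJ)/def2-SVP. I take one functional at a time, basis set by basis set, and start with the three single points that share a functional. In the calculation, from B3LYP-D3(BJ)/def2-SVP to M06-2X/6-31G(d)//B3LYP-D3(BJ)/def2-SVP the barrier, counted from the reactant at its lowest located minimum, rises by 8.1 kcal/mol; both barriers are in electronic energy in the gas phase. Same functional, next basis set: from B3LYP-D3(BJ)/def2-SVP to M06-2X/6-311+G(d,p)//B3LYP-D3(BJ)/def2-SVP the barrier, counted from the reactant at its lowest located minimum, rises by 6.8 kcal/mol; both barriers are in electronic energy in the gas phase. With its third basis set, from B3LYP-D3(BJ)/def2-SVP to M06-2X/def2-TZVP//B3LYP-D3(BJ)/def2-SVP the barrier, counted from the reactant at its lowest located minimum, rises by 8.4 kcal/mol; both barriers are in electronic energy in the gas phase. Now the second functional: from B3LYP-D3(BJ)/def2-SVP to ωB97X-D/def2-SVP//B3LYP-D3(BJ)/def2-SVP the barrier, counted from the reactant at its lowest located minimum, rises by 6.8 kcal/mol; both barriers are in electronic energy in the gas phase. And with its other basis set, from B3LYP-D3(BJ)/def2-SVP to ωB97X-D/def2-TZVP//B3LYP-D3(BJ)/def2-SVP the barrier, counted from the reactant at its lowest located minimum, rises by 6.2 kcal/mol; both barriers are in electronic energy in the gas phase.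

So what are the barriers themselves? The geometry's own level gives a barrier of 25.4 kcal/mol above the reactant at its lowest located minimum, in electronic energy at B3LYP-D3(BJ)/def2-SVP in the gas phase. Keeping the same order of levels, the opening single point gives a barrier of 33.5 kcal/mol above the reactant at its lowest located minimum, in electronic energy at M06-2X/6-31G(d)//B3LYP-D3(BJ)/def2-SVP in the gas phase. The next one stands at a barrier of 32.2 kcal/mol above the reactant at its lowest located minimum, in electronic energy at M06-2X/6-311+G(d,p)//B3LYP-D3(BJ)/def2-SVP in the gas phase. The third comes to a barrier of 33.8 kcal/mol above the reactant at its lowest located minimum, in electronic energy at M06-2X/def2-TZVP//B3LYP-D3(BJ)/def2-SVP in the gas phase. The second functional opens with a barrier of 32.2 kcal/mol above the reactant at its lowest located minimum, in electronic energy at ωB97X-D/def2-SVP//B3LYP-D3(BJ)/def2-SVP in the gas phase. Its other basis set gives a barrier of 31.6 kcal/mol above the reactant at its lowest located minimum, in electronic energy at ωB97X-D/def2-TZVP//B3LYP-D3(BJ)/def2-SVP in the gas phase.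

Now the reaction energies, in the same order. The geometry's own level has a reaction energy that comes to -17.0 kcal/mol between the reactant and the product, each at its lowest located minimum, in electronic energy at B3LYP-D3(BJ)/def2-SVP in the gas phase. The opening single point has a reaction energy that comes to -14.3 kcal/mol between the reactant and the product, each at its lowest located minimum, in electronic energy at M06-2X/6-31G(d)//B3LYP-D3(BJ)/def2-SVP in the gas phase. Next stands a reaction energy that comes to -14.9 kcal/mol between the reactant and the product, each at its lowest located minimum, in electronic energy at M06-2X/6-311+G(d,p)//B3LYP-D3(BJ)/def2-SVP in the gas phase. The third single point has a reaction energy that comes to -13.8 kcal/mol between the reactant and the product, each at its lowest located minimum, in electronic energy at M06-2X/def2-TZVP//B3LYP-D3(BJ)/def2-SVP in the gas phase. The second functional opens with a reaction energy that comes to -18.3 kcal/mol between the reactant and the product, each at its lowest located minimum, in electronic energy at ωB97X-D/def2-SVP//B3LYP-D3(BJ)/def2-SVP in the gas phase. Its other basis set closes the notes with a reaction energy that comes to -16.2 kcal/mol between the reactant and the product, each at its lowest located minimum, in electronic energy at ωB97X-D/def2-TZVP//B3LYP-D3(BJ)/def2-SVP in the gas phase.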